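`CCOC(=O)C1(C)CC[C:1](=[O+:6][O-:9])CC1`

The bonds to be made and broken both lie at C1, in `CCOC(=O)C1(C)CC[C:1](=[O+:6][O-:9])CC1>>CCOC(=O)[C@]1(C)CC[C@@:1]2(CC1)[O:6][O:9]2`. C1-O9 forms. C1-O6 drops to a single bond. O9 starts out bound to O6 alone and ends up bound to C1 as well, and the formal charges on O6 and O9 are gone in the drawn product. The ester group and the methyl group both stand on the ring carbon opposite C1. The product holds a new three-membered ring of one carbon and two oxygens.

As drawn, from left to right, this step is a closure of a carbonyl oxide to a dioxirane.

How high is the barrier of this step? One saddle point can carry several correct numbers, so the first thing to settle is what is being counted. Here, the level is ωB97M-V/def2-TZVP//B3LYP-D3(BJ)/def2-SVP in the gas phase, the energies are given in electronic energy and a barrier is counted from the reactant at its lowest located minimum, unless something else is named. The starting figure for this saddle point is a 23.0 kcal/mol barrier in electronic energy above the reactant at its lowest located minimum at ωB97M-V/def2-TZVP//B3LYP-D3(BJ)/def2-SVP in the gas phase.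

What becomes of that figure once the vibrations enter? Zero-point energy brings a 22.0 kcal/mol barrier in electronic energy with zero-point energy above the reactant at its lowest located minimum at ωB97M-V/def2-TZVP//B3LYP-D3(BJ)/def2-SVP in the gas phase. Next in line stands a 21.8 kcal/mol barrier in enthalpy above the reactant at its lowest located minimum at ωB97M-V/def2-TZVP//B3LYP-D3(BJ)/def2-SVP in the gas phase. As a shift, the barrier, counted from the reactant at its lowest located minimum, falls by 1.2 kcal/mol when enthalpy takes the place of electronic energy at B3LYP-D3(BJ)/def2-SVP in the gas phase.

And the free energy? The free energy of activation is the difference in Gibbs free energy between the saddle point and the reactant, the quantity that enters the rate constant of a step. The calculation arrives at a 22.3 kcal/mol barrier in free energy (harmonic, 1 atm) above the reactant at its lowest located minimum at ωB97M-V/def2-TZVP//B3LYP-D3(BJ)/def2-SVP in the gas phase. As a shift, the barrier, counted from the reactant at its lowest located minimum, moves by 0.7 kcal/mol when free energy (harmonic, 1 atm) takes the place of electronic energy at B3LYP-D3(BJ)/def2-SVP in the gas phase: the two values count as about the same.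

What of the low modes? Their treatment gives a 22.3 kcal/mol barrier in free energy (low modes after Grimme, 1 atm) above the reactant at its lowest located minimum at ωB97M-V/def2-TZVP//B3LYP-D3(BJ)/def2-SVP in the gas phase. And the standard state? The harmonic route then reaches a 22.3 kcal/mol barrier in free energy (harmonic, 1 M) above the reactant at its lowest located minimum at ωB97M-V/def2-TZVP//B3LYP-D3(BJ)/def2-SVP in the gas phase, and the other route reaches a 22.3 kcal/mol barrier in free energy (low modes after Grimme, 1 M) above the reactant at its lowest located minimum at ωB97M-V/def2-TZVP//B3LYP-D3(BJ)/def2-SVP in the gas phase.

From where does the count begin? Every figure so far starts at the reactant at its lowest located minimum. The path has a starting point of its own, the minimum at its reactant end, and counting from there yields a 22.1 kcal/mol barrier in electronic energy above the minimum at the reactant end of the path at ωB97M-V/def2-TZVP//B3LYP-D3(BJ)/def2-SVP in the gas phase.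

Where does the step lead? The step has a reaction energy that comes to -21.0 kcal/mol in electronic energy between the minima at the two ends of the path at ωB97M-V/def2-TZVP//B3LYP-D3(BJ)/def2-SVP in the gas phase. The same step has a reaction energy that comes to -15.8 kcal/mol in electronic energy between the minima at the two ends of the path at B3LYP-D3(BJ)/def2-SVP in the gas phase.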